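Notes to self on the hydroxyl shift, `C[C:2](C)=[C:4](N)[CH:7](O)[OH:9]>>C[C:2](C)([OH:9])/[C:4](N)=[CH:7]/O`. Start with what is drawn. The reactant `C[C:2](C)=[C:4](N)[CH:7](O)[OH:9]` has an alkene between C2 and C4. C2 carries two methyl groups. C4 carries the amino group and is joined to C7. C7 carries a hydrogen and two hydroxyl groups, one of which is O9. In the product `C[C:2](C)([OH:9])/[C:4](N)=[CH:7]/O` the hydroxyl O9 sits on C2, which is now a carbon with two methyl groups and a hydroxyl, and C7 keeps its other hydroxyl.

Bookkeeping of the bonds: C2-O9 forms. C7-O9 breaks. C2-C4 drops to a single bond. C4-C7 rises to a double bond. The reacting atoms C2, C4, C7 and O9 form a ring of four atoms at the transition state, with the oxygen passing from one end of the three-carbon chain to the other.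

What one would expect from the structures alone, as a forecaster argued it. The forecaster reasoned that a neutral group migrating through such a small cyclic arrangement should be costly. It thought that the second hydroxyl on C7 and the amino group on C4 would stabilise positive character growing at C7 as the old bond stretches, and that this should bring the cost down, though it was probably mistaken about the amino group, whose lone pair cannot delocalise that charge from the middle carbon of the allyl unit. The forecaster pictured O9 leaving with hydroxide-like character, and it thought that C2 with its two methyl groups could carry positive charge comfortably. The forecaster concluded that C7-O9 cleavage would run ahead of C2-O9 formation. It expected a bond-breaking stage and then a bond-making stage, so a path in two stages. The forecaster judged that the transition state should sit midway, since it thought that both the double-bond shift and the oxygen transfer would be partly advanced there.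

Now along the path. Conventions, said once: energies are given in electronic energy at B3LYP-D3(BJ)/def2-SVP in the gas phase, unless something else is named, and a barrier is counted from the minimum at the reactant end of the path; bond orders are Wiberg bond orders in the IAO basis and charges are IAO charges.

The thing to watch is where O9 stands between its two carbons. Looking at the middle of the stretch, at 50% of the stretch of the path in which the bonds change the electronic energy at B3LYP-D3(BJ)/def2-SVP in the gas phase is 61.8 kcal/mol above the minimum at the reactant end of the path, with C2-O9 at 2.26 Å (bond order 0.24), C7-O9 at 2.18 Å (0.35). The oxygen there has a partial bond to each carbon.

Where is the top? The transition state lies at 55% of the stretch of the path in which the bonds change. On its position: the blind forecast that the transition state would be central holds: judged by how far the bond changes have come, the transition state is central.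

Beyond the top, look again at the two distances from O9. In the calculation, at 76% of the stretch of the path in which the bonds change the electronic energy at B3LYP-D3(BJ)/def2-SVP in the gas phase is 52.2 kcal/mol above the minimum at the reactant end of the path, with C2-O9 at 1.94 Å (bond order 0.61), C7-O9 at 2.37 Å (0.11).

Do the two carbon-oxygen bonds change together or one after the other? The blind forecast that C7-O9 would change before C2-O9 along the path holds: along the path C7-O9 changes before C2-O9. As for the shape of the path, the forecast that the path would run in two stages does not hold: the path runs in one stage.

How high is the climb? The path's own level has a barrier in electronic energy above the minimum at the reactant end of the path at B3LYP-D3(BJ)/def2-SVP in the gas phase that comes to 62.3 kcal/mol. The single-point check on the same geometries yields a barrier in electronic energy above the minimum at the reactant end of the path at ωB97M-V/def2-TZVP//B3LYP-D3(BJ)/def2-SVP in the gas phase that comes to 62.8 kcal/mol. Against the number at the path's own level, the blind forecast of 38.0 kcal/mol for the barrier in electronic energy above the minimum at the reactant end of the path at B3LYP-D3(BJ)/def2-SVP in the gas phase was 24.3 kcal/mol too low.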